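`c1ccc([C@@H:1]2[C:5](c3ncco3)=[CH:9][CH2:2][N:3]=[N:6]2)cc1`

Start with the ring as drawn, because everything here happens on it. It is a six-membered ring of four carbons and two nitrogens. C1 carries a phenyl group and one hydrogen, and it is a stereocentre. C1 is bonded to N6 on one side and to C5 on the other. C5 carries an oxazole ring, joined through the ring carbon that sits between the oxygen and the nitrogen of that five-membered ring. C5 is double-bonded to C9, which carries one hydrogen. C9 leads on to C2, a plain methylene group bonded to N3. N3 and N6 are joined by a double bond and close the ring.

The reaction as drawn is `c1ccc([C@@H:1]2[C:5](c3ncco3)=[CH:9][CH2:2][N:3]=[N:6]2)cc1>>c1ccc(/[CH:1]=[C:5](/c2ncco2)[CH:9]=[CH2:2])cc1.[N:6]#[N:3]`. As drawn, from left to right, this step is a retro-Diels-Alder loss of dinitrogen from a 3,6-dihydropyridazine to a diene.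

Two bonds break, C1-N6 and C2-N3, and the pair of nitrogens leaves as dinitrogen, with N3-N6 as its triple bond. The carbon chain stays in one piece. C1-C5 rises to a double bond, C9-C2 rises to a double bond, and C5-C9 drops to a single bond. The stereocentre at C1 is lost. C1 ends as an alkene carbon that still bears the phenyl group. The oxazole ring stays on C5, and C2 becomes the open methylene end of the diene.

What a synthetic chemist wants from this ring is the price of pushing the dinitrogen out, and where on the way that price is paid.

What follows is electronic energy at B3LYP-D3(BJ)/def2-SVP in the gas phase wherever nothing else is named, with each barrier counted from the minimum at the reactant end of the path. Bond orders are Wiberg bond orders in the IAO basis and charges are IAO charges.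

The bonds to watch are C1-N6 and C2-N3. In the calculation, at 1% of the stretch of the path in which the bonds change the electronic energy at B3LYP-D3(BJ)/def2-SVP in the gas phase is 3.1 kcal/mol above the minimum at the reactant end of the path, with C1-N6 at 1.59 Å (bond order 0.86), C2-N3 at 1.53 Å (0.92).

Where does the transition state lie? The transition state lies at 30% of the stretch of the path in which the bonds change.

How high is that pass? The climb comes out as a barrier of 9.7 kcal/mol in electronic energy above the minimum at the reactant end of the path at B3LYP-D3(BJ)/def2-SVP in the gas phase. Beside it stands a barrier of 13.1 kcal/mol in electronic energy above the minimum at the reactant end of the path at ωB97M-V/def2-TZVP//B3LYP-D3(BJ)/def2-SVP in the gas phase.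

How far have the bond changes come at that pass? Judged by how far the bond changes have come, the transition state is early. The path runs in one stage.

Now look again at C1 and C2 and their bonds to the nitrogens, on the product side of the transition state. At 75% of the stretch of the path in which the bonds change the electronic energy at B3LYP-D3(BJ)/def2-SVP in the gas phase is 9.3 kcal/mol below the minimum at the reactant end of the path, with C1-N6 at 2.30 Å (bond order 0.12), C2-N3 at 2.30 Å (0.11).

At 75% of that stretch the path is not yet at its end: the energy there lies 21.8 kcal/mol above the minimum at the product end of the path. The step comes out with a -31.1 kcal/mol reaction energy in electronic energy between the minima at the two ends of the path at B3LYP-D3(BJ)/def2-SVP in the gas phase.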